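Groups beside the axis come first, and compound P leads: `CC(C)O[c:2]1ccc[c:5]([F:4])[c:8]1-[c:7]1[cH:1]ccc2[c:3]1oc(Nc1cc(c(OC)c(OC)c1)OC)n2`. Around C8-C7 of compound P, C2 bears an ether oxygen, C5 bears a fluorine, C1 bears a hydrogen and C3 belongs to a fused ring. The moving bond joins a benzene ring to the six-membered half of a fused ring pair, and the ether oxygen on C2 carries an isopropyl group. The five-membered half of that pair holds an oxygen and a nitrogen, and an amino link runs from it to a benzene ring with its own methoxy groups, well away from the axis. The geometries and energies stem from the neural network potential OrbMol v2. Compound Q is next: `c1[c:13]([c:15]([cH:9]c(F)c1)-[c:14]1[c:11](ccc([cH:10]1)F)F)[O:16]c1c(cc(cc1)S(=O)(Nc1ncns1)=O)C#N`. Next to the axis of compound Q, C9 bears a hydrogen, C13 bears an ether oxygen, C10 bears a hydrogen and C11 bears a fluorine. Both rings on C15-C14 are benzene rings, and each carries one fluorine further out, on the carbon beside C9 and on the carbon beside C10. Oxygen O16 links C13 to another benzene ring, which holds a nitrile and a sulfonamide, and the sulfonamide nitrogen leads to a five-membered ring of sulfur, carbon and nitrogen. Compound R finishes the set: `[cH:22]1[c:20](-[c:23]2[c:21](nn3[c:24]2cnnc3-c2cocc2)[O:19]Cc2n(ncn2)C)[c:18](F)ccc1`. Of the four atoms beside the axis of compound R, C24 belongs to a fused ring, C21 bears an ether oxygen, C22 bears a hydrogen and C18 bears a fluorine. Here a benzene ring sits on C23, a member of a five-membered ring fused to a six-membered ring, with nitrogens in both. A furan ring hangs on the six-membered ring, and oxygen O19 leads through a methylene to a triazole with a methyl group. The step, each time, is a turn around the bond that joins two aromatic rings, by way of the flat form. With all three drawn, the question for these notes is plain: how do the barriers rank? Trace each passage edge by edge before touching an energy. At the top C5 of compound P faces C1 and C2 faces C3. The twist of one ring against the other of compound P moves from about 60° through 5° at the top to about 60°. Where C5 of compound P passes C1, F4···H1 closes to 1.89 Å at the top. The potential imitates ωB97M-V with def2-TZVPD. Now the second drawing, edge by edge. In the flat form of compound Q C13 lines up with C10, and C9 with C11. The angle between the two ring planes of compound Q moves from about 60° through 7° at the top to about 60°. On the edge where C13 of compound Q faces C10, the closest contact at the top is O16···H10 at 2.11 Å. A single saddle point was found for each molecule, and others may exist. Then the third drawing gets the same walk. At the top C21 of compound R faces C22 and C24 faces C18. The twist about C23-C20 of compound R moves from about 40° through 1° at the top to about 40°. Where C21 of compound R passes C22, the nearest approach is O19···H22 at 2.06 Å. Time for the numbers. Gas-phase electronic energy is meant, counted from the starting minimum. The calculation finds a barrier of 18.2 kcal/mol for compound P. Each barrier comes from one starting conformer only. The second drawing comes in with a saddle point 12.2 kcal/mol above the start for compound Q, and the third with a 4.8 kcal/mol barrier for compound R. The barriers rise in the order compound R, compound Q, compound P. Last, the endpoints of each passage go into the notes. End minus start of compound P comes to 0.3 kcal/mol, and the two count as level. The second minimum of compound Q sits 2.0 kcal/mol above the first. The end of compound R lies at 0.7 kcal/mol against the start, which counts as level. The molecules differ in more than the groups beside the axis.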